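Which bonds have to change in `c1c(cccc1)-c1n(c(CO)[c:2](n1)[Cl:4])Cc1ccc(-c2c(cccc2)C(O)=O)cc1.C[NH:5]C>>C[NH+:5]([c:2]1nc(-c2ccccc2)n(c1CO)Cc1ccc(cc1)-c1c(C(O)=O)cccc1)C.[Cl-:4]`? C2-N5 forms and C2-Cl4 breaks. Read off the drawing, N5 in the reactant is the nitrogen of the dimethylamine, with two methyl groups and one hydrogen. In the product it bears all three, is bonded to C2 as well and carries a positive charge. Cl4 stands alone in the product as chloride, and the carboxylic acid group and the hydroxymethyl group are drawn on both sides. As drawn, the step is an attack by a neutral amine on a chlorine-bearing heteroaryl carbon.

What is the barrier of this step? Before any number can answer, two things have to be known: which kind of energy is meant, and from which zero it is counted. Here, numbers mean gas-phase electronic energy, counted from the separated molecules, if nothing else is said. Energies and coordinates were taken from OrbMol v2 (a neural network potential). For this step the computation returns a barrier of 32.2 kcal/mol in electronic energy above the separated molecules. A single initial conformer underlies the barrier.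

Is bare electronic energy all that has to be known? The next kind to ask for is free energy, and its low modes need a word. The treatment after Grimme gives each vibration an entropy between that of a harmonic oscillator and that of a free rotor, closer to the rotor the softer the vibration, while zero-point energy and enthalpy stay harmonic. The saddle point then has a barrier of 46.0 kcal/mol in free energy (298 K and 1 atm, low modes treated after Grimme) above the separate molecules. On the scale of free energy, the barrier counted from the separated molecules lies 13.8 kcal/mol higher than in electronic energy.

Now the other question: what does the count stand on? Two partners offer two zeros, the molecules apart or the pair lying in contact as one minimum. The second zero gives a barrier of 38.8 kcal/mol in electronic energy above the complex of both partners. Counting from the complex of the two partners instead of the separate molecules adds 6.6 kcal/mol to the electronic barrier. In free energy the same zero gives a barrier of 40.2 kcal/mol in free energy above the two partners' complex.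

And what of the product side? This step has a reaction energy that comes to -20.6 kcal/mol in electronic energy between the path's two minima, the products lying together as an ion pair (the zero here is the complex, not the isolated molecules). The potential approximates ωB97M-V/def2-TZVPD. One shift fitted to DFT on similar steps lowered the energy of the saddle point by three tenths of a kcal/mol.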